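`CC(=O)OCC1(C)C[C:8](=[O+:4][O-:7])C1`

Which groups sit on the reacting atoms? C8 is a carbon of a four-membered ring and bears no hydrogen. It carries a chain of two oxygens, with O4 joined to C8 by a double bond and O7 joined to O4 at the end of the chain. The reaction as drawn is `CC(=O)OCC1(C)C[C:8](=[O+:4][O-:7])C1>>CC(=O)OCC1(C)C[C:8]2(C1)[O:4][O:7]2`. As drawn, from left to right, this step is a closure of a carbonyl oxide to a dioxirane.

What is each molecule? The one on the left is a carbonyl oxide built on a cyclobutane, with a methyl group and an acetoxymethyl group on the ring carbon across from C8. The one on the right is its dioxirane isomer, one molecule again, with the same atoms.

Which bonds change? One bond is new: C8-O7 forms. C8-O4 drops to a single bond. Nothing is lost from the molecule, and no bond is drawn as broken.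

What ring results? C8, O4 and O7 now make up a three-membered ring. C8 is the one atom that this ring shares with the four-membered ring: a spiro centre.

Where do the formal charges stand? On the left, O4 carries a positive formal charge and O7 a negative one. On the right, neither oxygen carries a formal charge.

Throughout this class one molecule becomes another; a reaction energy here is the product side's energy less the reactant side's, taken between the reactant and the product, each at its lowest located minimum; energies, geometries and harmonic frequencies alike come from B3LYP-D3(BJ)/def2-SVP, gas phase; free energies are for ideal gases at 298.15 K, each species at 1 atm; the entropy term of a correction is minus that temperature times the change of entropy, so a loss of entropy gives it a plus sign. The electronic reaction energy of this step, -19.4 kcal/mol, becomes -19.5 kcal/mol in free energy: the correction amounts to -0.1 kcal/mol. By itself the entropy term is -0.4 kcal/mol: no molecule is gained or lost, so almost none of the free motion becomes vibration, or vibration free motion; the rest of the correction, +0.3 kcal/mol, is zero-point energy and thermal enthalpy. Over all 17,607 computed steps in which one molecule becomes another, whatever their class, none larger than 26 non-hydrogen atoms, the median of the corrections is +0.1 kcal/mol and four in five fall between -1.6 kcal/mol and +3.1 kcal/mol; so the rule by the count of molecules reads, for a step of no known class: its electronic reaction energy unchanged, with 3.0 kcal/mol as the margin. Counting this class alone, 32 steps give a median correction of +1.1 kcal/mol, four in five between +0.3 kcal/mol and +1.6 kcal/mol; this step's own correction lies under that range. The reaction energy in free energy of a further step of this class is estimated as its electronic reaction energy plus 1.1 kcal/mol, the margin being 0.8 kcal/mol, and at least four in five of the counted corrections lie that near the median; a margin here is on the correction alone, not on the reaction energy's own accuracy; this class's margin exceeds half of its median correction (0.8 kcal/mol against 1.1 kcal/mol): four in five counted steps are corrected the same way, by anything from +0.3 kcal/mol to +1.6 kcal/mol, so the class's rule gives the sign rather than the amount. This step by the count of molecules: -19.4 kcal/mol unchanged, against -19.5 kcal/mol from the calculation, a gap of 0.1 kcal/mol, inside the count's margin of 3.0 kcal/mol. By the class's median, -19.4 kcal/mol plus 1.1 kcal/mol, the estimate for this step is -18.3 kcal/mol: a gap of 1.2 kcal/mol to the computed -19.5 kcal/mol, outside the class's margin of 0.8 kcal/mol; the nearer estimate is the one by the count of molecules.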